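Does the carbonyl bridge of this ketone leave on both of its bonds at once, or on one and then the other?

Start from the drawing: `COC(=O)O[C:4]1=[C:6](OC)[C@@H:9]2CC[C@H:7]1[C:1]2=[O:5]>>COC(=O)O[C:4]1=[CH:7]CC[CH:9]=[C:6]1OC.[C-:1]#[O+:5]`.

As drawn, from left to right, this step is a cheletropic loss of carbon monoxide from a cyclic ketone to a diene.

The reactant holds a six-membered ring, spanned by a single carbonyl carbon. Here that carbon is C1, which carries O5 and links C9 to C7. Those two atoms are also joined by two methylene groups and, on the other side, through the C6-C4 double bond. Two bonds break, C9-C1 and C7-C1, and carbon monoxide leaves with C1 and O5. In the ring, C6-C4 drops to a single bond, while C9-C6 and C4-C7 each rise to a double bond; in the departing unit, C1-O5 rises to a triple bond.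

The two sides of the molecule differ. A methoxy group sits on C6, next to C9, and a methyl carbonate group sits on C4, next to C7. What has to be known, then? Does this difference between neighbours pull the two breaking bonds apart at the saddle point, and what becomes of the charge on the carbonyl carbon?

Lengths come next. The reactant has a C9-C1 distance of 1.55 Å at the reactant end of the path and a C7-C1 distance of 1.54 Å. The optimised saddle point has 2.09 Å for C9-C1 and 2.07 Å for C7-C1 at the transition state. Are distances enough for a sceptic? Bond orders are a second test, and the charges are IAO charges and the bond orders are of Wiberg's kind, in the IAO basis, at B3LYP-D3(BJ)/def2-SVP. The calculation finds that the bond order of C9-C1 at the transition state, 0.41, and that of C7-C1, 0.42, are about the same. How far has each bond come? C9-C1 stands at 55% of its change in bond order at the transition state, and C7-C1 stands at 54% of its change in bond order. At the transition state, C9-C1 and C7-C1 are about equally far along, and the structure has a synchronicity of 0.99 at the transition state.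

Does that balance belong to this one point, or to the whole path? Along the path C9-C1 and C7-C1 change together, and along the path the bonds change in one stage. Where does the saddle point lie between reactant and product? This is a central transition state.

And the ring bonds? The saddle point has a bond order of 1.31 for C9-C6 at the transition state, a bond order of 1.34 for C4-C7 and a bond order of 1.30 for C6-C4. The departing unit shows a bond order of 2.20 for C1-O5. For the carbonyl carbon, the calculation places a charge of 0.40 e on C1 at the reactant end of the path beside a charge of 0.18 e on C1 at the transition state.

How high is the climb, and where does it end? Unless something else is named, barriers are counted from the minimum at the reactant end of the path and given in free energy (harmonic, 1 atm), in the gas phase, at ωB97M-V/def2-TZVP//B3LYP-D3(BJ)/def2-SVP. In the calculation the step costs a 33.7 kcal/mol barrier at ωB97M-V/def2-TZVP//B3LYP-D3(BJ)/def2-SVP in the gas phase, in free energy (harmonic, 1 atm), above the minimum at the reactant end of the path. It closes with a -5.8 kcal/mol reaction energy at ωB97M-V/def2-TZVP//B3LYP-D3(BJ)/def2-SVP in the gas phase, in free energy (harmonic, 1 atm), between the minima at the two ends of the path.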